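`CO[C:8]1=[CH:3][CH2:7][CH:2]=[C:1](C)[CH2:9]1`

A methoxy group on C8 and a methyl group on C1 stand on either side of C9 in the six-membered ring of the reactant: `CO[C:8]1=[CH:3][CH2:7][CH:2]=[C:1](C)[CH2:9]1>>CO[c:8]1[cH:3][cH:7][cH:2][c:1](C)[cH:9]1.[H][H]`. As drawn, from left to right, this step is a loss of dihydrogen from a cyclohexa-1,4-diene to an arene. C9 is a ring methylene carrying H9, and its neighbours C8 and C1 each carry a group and no hydrogen. C7, the other ring methylene, carries H7, and its neighbours C3 and C2 each carry one hydrogen. The C7-H7 and C9-H9 bonds break, and H7-H9 forms, which gives dihydrogen beside the arene. C7-C3, C7-C2, C8-C9 and C9-C1, drawn single in the reactant, gain double-bond character, while C3-C8 and C1-C2, drawn double, give up part of theirs. A solvent model enters by single points alone, on the geometries optimised in the gas phase; every barrier here is an electronic energy at B3LYP-D3(BJ)/def2-SVP; a barrier is counted from the reactant at its lowest located minimum. From the gas phase to a conductor-like polarizable continuum model of toluene this step's barrier goes from 49.2 kcal/mol to 48.9 kcal/mol, and the shift is -0.3 kcal/mol. With 117 steps of this class counted, the shifts centre on a median of -0.2 kcal/mol, with eight of ten inside -0.3 kcal/mol to -0.1 kcal/mol; this step, itself counted, lies at the lower edge of that span. If a further step of this class is in question, its barrier in the gas phase less 0.2 kcal/mol stands for the one in the conductor-like model of toluene, the margin being 0.1 kcal/mol, the span's greatest distance from the median; the margin speaks of the shift alone and leaves open whether the continuum model is right. Taking this step as the case, 49.2 kcal/mol less 0.2 kcal/mol is 49.0 kcal/mol; computed in the conductor-like model of toluene, the barrier is 48.9 kcal/mol; the two lie 0.1 kcal/mol apart, inside the margin; with nothing taken off the gap would be 0.3 kcal/mol.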